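In `C=C/[CH:6]=[N+:9](/C)[O-:7].O=C1OC[CH:8]=[CH:3]1>>C=C[C@H:6]1[N:9](C)[O:7][C@H:8]2COC(=O)[C@@H:3]12`, the left-hand molecule carries a vinyl group on C6 and a methyl group on N9, and O7 is bonded to N9 with a formal negative charge against the formal positive charge on N9. The other partner is a five-membered lactone whose ring double bond joins C3 and C8; C3 is bonded to the carbonyl carbon, and C8 to the ring methylene group beside the ring oxygen. Two bonds form, C6-C3 and O7-C8, and C6-N9 and C3-C8 each drop to a single bond. At the transition state the reacting atoms form a ring of five atoms, in the exo arrangement. As drawn, from left to right, this step is a 1,3-dipolar cycloaddition of a nitrone to an alkene.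

The forecaster reasoned that the lactone carbonyl would activate the ring double bond. It reasoned that the vinyl group would give up conjugation once C6 became tetrahedral. The forecaster expected the ring of the alkene to act as a constraint on the climb. The forecaster judged the barrier by weighing that activation against these two costs. The forecaster expected a downhill step with two pi bonds traded for two sigma bonds, and it expected the forming bicyclic system to temper the energy released.

The level is ωB97M-V/def2-TZVP//B3LYP-D3(BJ)/def2-SVP in the gas phase, the energies are given in electronic energy and a barrier is counted from the separated molecules, unless something else is named. The calculation gives a 9.3 kcal/mol barrier in electronic energy above the separated molecules at ωB97M-V/def2-TZVP//B3LYP-D3(BJ)/def2-SVP in the gas phase. As for the height of the climb, the blind forecast of 17.5 kcal/mol for the barrier in electronic energy above the separated molecules at ωB97M-V/def2-TZVP//B3LYP-D3(BJ)/def2-SVP in the gas phase proved 8.2 kcal/mol too high.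

The complex of the two partners offers a second starting point, and from it the path shows a 17.3 kcal/mol barrier in electronic energy above the complex of the two partners at ωB97M-V/def2-TZVP//B3LYP-D3(BJ)/def2-SVP in the gas phase. A separate comparison of the two zeros uses the energies of the optimisation itself. Counted from the complex of the two partners the barrier in electronic energy at B3LYP-D3(BJ)/def2-SVP in the gas phase is 10.1 kcal/mol higher than counted from the separated molecules. Keep basis-set superposition in mind: with a double-zeta basis, partners that sit close use each other's basis functions, so the complex and the saddle point both come out a few kcal/mol too low relative to the separated molecules.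

The next question concerns the method applied to structures that stay fixed. With the saddle point and the minima on both sides kept as optimised at B3LYP-D3(BJ)/def2-SVP, the barrier in electronic energy above the separated molecules in the gas phase comes to 5.9 kcal/mol at B3LYP-D3(BJ)/def2-SVP, 4.9 kcal/mol at M06-2X/6-31G(d), 10.3 kcal/mol at M06-2X/def2-TZVP, 9.5 kcal/mol at PBE0-D3(BJ)/def2-TZVP and 9.3 kcal/mol at ωB97M-V/def2-TZVP. Two of these entries can be set against the number from the optimisation. In electronic energy in the gas phase, the change from B3LYP-D3(BJ)/def2-SVP to M06-2X/def2-TZVP//B3LYP-D3(BJ)/def2-SVP raises the barrier, counted from the separated molecules, by 4.4 kcal/mol. Likewise, in electronic energy in the gas phase, the change from B3LYP-D3(BJ)/def2-SVP to PBE0-D3(BJ)/def2-TZVP//B3LYP-D3(BJ)/def2-SVP raises the barrier, counted from the separated molecules, by 3.6 kcal/mol.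

The path ends in the fused bicyclic product. The two sides have a -29.1 kcal/mol reaction energy in electronic energy between the separate, relaxed molecules of the two sides at ωB97M-V/def2-TZVP//B3LYP-D3(BJ)/def2-SVP in the gas phase. The blind forecast of -28.0 kcal/mol for the reaction energy in electronic energy between the separate, relaxed molecules of the two sides at ωB97M-V/def2-TZVP//B3LYP-D3(BJ)/def2-SVP in the gas phase proved 1.1 kcal/mol too high, which counts as a hit. The path has a -17.1 kcal/mol reaction energy in electronic energy between the minima at the two ends of the path at ωB97M-V/def2-TZVP//B3LYP-D3(BJ)/def2-SVP in the gas phase. The optimisation gives a -8.9 kcal/mol reaction energy in electronic energy between the minima at the two ends of the path at B3LYP-D3(BJ)/def2-SVP in the gas phase.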